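`O=[S@:3]1[CH2:5][CH:6]=[CH:8][C@@H:4](c2ccc(C(F)(F)F)cc2)[O:2]1`

The ring in which the bonds change has six members: S3, O2, C4, C8, C6 and C5, in that order, with C5 bonded back to S3. S3 is a sulfur atom that carries a second oxygen outside the ring, doubly bonded, and it is singly bonded to O2 and to C5. C5 is a methylene carbon. C6 and C8 are joined by the ring's double bond. C4 is a ring carbon with one hydrogen; it is bonded to O2 and to C8, and it bears a phenyl ring with a trifluoromethyl group para to C4. Both S3 and C4 are drawn as stereocentres.

The step as drawn runs `O=[S@:3]1[CH2:5][CH:6]=[CH:8][C@@H:4](c2ccc(C(F)(F)F)cc2)[O:2]1>>O=[S:3]=[O:2].FC(F)(F)c1ccc(/[CH:4]=[CH:8]/[CH:6]=[CH2:5])cc1`. As drawn, from left to right, this step is a retro-hetero-Diels-Alder loss of sulfur dioxide from a sultine to a diene.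

Comparing the two sides, two bonds break, C5-S3 and C4-O2. O2 stays on S3, and O2-S3 rises to a double bond, which gives sulfur dioxide, `O=S=O`. The carbon chain of C5, C6, C8 and C4 leaves as the diene `[CH2:5]=[CH:6]/[CH:8]=[CH:4]/c1ccc(C(F)(F)F)cc1`: C5-C6 rises to a double bond, C8-C4 rises to a double bond, and C6-C8 drops to a single bond. The aryl group stays on C4, now one terminus of the diene, and C5 is the other terminus, a methylene end. What the structures leave open is a matter of position and height.

For the energies, the level is B3LYP-D3(BJ)/def2-SVP in the gas phase and the energies are given in electronic energy, unless something else is named; a barrier is counted from the minimum at the reactant end of the path. For the bonds, the bond orders are of Wiberg's kind, in the IAO basis.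

Where on the path does the transition state lie? The transition state lies at 40% of the stretch of the path in which the bonds change. Judged by how far the bond changes have come, the transition state is central.

At that saddle point, how long are C5-S3 and C4-O2, and what bond orders do they keep? 40% into the stretch of the path in which the bonds change, the electronic energy at B3LYP-D3(BJ)/def2-SVP in the gas phase stands at 16.9 kcal/mol above the minimum at the reactant end of the path; C5-S3 is 2.20 Å long (bond order 0.47), C4-O2 is 1.96 Å long (0.41).

How high is the barrier to losing sulfur dioxide from the ring? The path's own figure is a 16.9 kcal/mol barrier in electronic energy above the minimum at the reactant end of the path at B3LYP-D3(BJ)/def2-SVP in the gas phase, and next to it stands a 20.5 kcal/mol barrier in electronic energy above the minimum at the reactant end of the path at ωB97M-V/def2-TZVP//B3LYP-D3(BJ)/def2-SVP in the gas phase. Along the path the bonds change in one stage.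

The pairs to look at next are C5 with S3 and C4 with O2. 98% into the stretch of the path in which the bonds change, the electronic energy at B3LYP-D3(BJ)/def2-SVP in the gas phase stands at 6.8 kcal/mol above the minimum at the reactant end of the path; C5-S3 is 2.78 Å long (bond order 0.09), C4-O2 is 2.58 Å long (0.05). At 98% of that stretch the path is not yet at its end: the energy there lies 2.4 kcal/mol above the minimum at the product end of the path. The calculation gives a reaction energy in electronic energy between the minima at the two ends of the path at B3LYP-D3(BJ)/def2-SVP in the gas phase that comes to 4.4 kcal/mol.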